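Let us put on the board what the forecaster had: the structures, the bonds that change, the level and the medium. It saw no number of the calculation, and that is the whole of the difference between its position and ours. We write the step across the board: `COC(=O)[CH:8]=[N+:2]=[N-:4].Clc1ccccc1C[C:1]#[CH:5]>>COC(=O)[C@@H:8]1[N:2]=[N:4][C:1](Cc2ccccc2Cl)=[CH:5]1`. As drawn, from left to right, this step is a 1,3-dipolar cycloaddition of a diazo compound to an alkyne. Partner A is `COC(=O)[CH:8]=[N+:2]=[N-:4]`, which bears N2, N4 and C8, and partner B is `[CH:5]#[C:1]Cc1ccccc1Cl`, which bears C1 and C5.

Let us read the drawing slowly. On partner A, C8 carries the ester group and one hydrogen, N2 stands in the middle of the diazo unit, and N4 is its terminal nitrogen. On partner B, C5 is the terminal alkyne carbon with its hydrogen, and C1 carries the methylene group that leads to the chlorophenyl ring. Two bonds must form, C8-C5 and N4-C1, and they close a ring of five atoms: C8, N2, N4, C1 and C5. C8-N2 drops to a single bond, and C5-C1, drawn triple on the left, stands double on the right.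

Now we follow the forecaster's thinking. The forecaster reasoned that the ester group would lower the frontier orbitals of partner A. It expected the filled orbital of the alkyne to meet the empty orbital of partner A, and it thought, probably mistakenly, that this empty orbital would be largest on C8; in a diazo ester that orbital lies mainly on the nitrogens. The forecaster inferred that C8-C5 should be the shorter forming bond at the saddle point, and that N4-C1 should be noticeably longer. The forecaster reasoned that the alkyne would lack electron-poor character and that the ester would stabilise the dipole; it judged the height of the barrier from these two points. The forecaster concluded that the saddle point should be early, since it expected the ring formation to release energy.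

We turn to the calculation and begin with the climb. Unless something else is named, barriers are counted from the separated molecules and given in electronic energy, in the gas phase, at ωB97M-V/def2-TZVP//B3LYP-D3(BJ)/def2-SVP. Keeping the structures of the saddle point and of the minima on both sides as B3LYP-D3(BJ)/def2-SVP gave them, the barrier in electronic energy above the separated molecules in the gas phase is 14.4 kcal/mol at B3LYP-D3(BJ)/def2-SVP, 24.6 kcal/mol at B3LYP/6-31G(d), 18.4 kcal/mol at B3LYP-D3(BJ)/def2-TZVP, 22.7 kcal/mol at ωB97X-D/def2-TZVP and 19.5 kcal/mol at ωB97M-V/def2-TZVP. The blind forecast of 14.5 kcal/mol for the barrier in electronic energy above the separated molecules at ωB97M-V/def2-TZVP//B3LYP-D3(BJ)/def2-SVP in the gas phase proved 5.0 kcal/mol too low. Across the whole step, from one side of the arrow to the other, the calculation arrives at a reaction energy that comes to -49.1 kcal/mol between the separate, relaxed molecules of the two sides, in electronic energy at ωB97M-V/def2-TZVP//B3LYP-D3(BJ)/def2-SVP in the gas phase.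

What does the saddle point itself look like? Its ester carbonyl group is s-trans to the C8-N2 double bond, and its reacting atoms form a ring of five atoms. The optimised structure has C8-C5 measuring 2.21 Å at the transition state. The forecast of 2.22 Å for C8-C5 proved 0.01 Å too long, which counts as a hit. The partner bond on the other side of the ring comes out with N4-C1 measuring 2.26 Å. The forecast of 2.62 Å for N4-C1 proved 0.36 Å too long. In the finished ring we find C8-C5 measuring 1.49 Å at the product end of the path and N4-C1 measuring 1.43 Å.

What does it cost to reach that shape? The electronic distortion energy of partner A at B3LYP-D3(BJ)/def2-SVP in the gas phase, 22.1 kcal/mol, is larger than that of partner B, 11.6 kcal/mol. Set against this stands an electronic interaction energy of -19.4 kcal/mol between the two distorted partners at the transition state at B3LYP-D3(BJ)/def2-SVP in the gas phase.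

How far have the bonds come at the top of the climb? The bond orders are of Wiberg's kind, in the IAO basis and the charges are IAO charges, at B3LYP-D3(BJ)/def2-SVP. Along the path the bonds change in one stage. At the saddle point, the bond order of C8-C5 at the transition state, 0.32, and that of N4-C1, 0.28, are about the same. The bonds of the old framework stand at a C8-N2 bond order of 1.26 at the transition state, a C5-C1 bond order of 2.52 and an N2-N4 bond order of 2.28. C8-C5 has covered 31% of the way to its product bond order, and N4-C1 has covered 26% of the way to its product bond order. The two forming bonds have made 29% of their change in bond order on average. The blind forecast that the transition state would be early holds: the saddle point is early.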